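The step as drawn: `C/[CH:6]=[N+:4](/C)[O-:7].CCN(C)[C:1]#[N:8]>>CCN(C)[C:1]1=[N:8][C@@H:6](C)[N:4](C)[O:7]1`.

As drawn, from left to right, this step is a 1,3-dipolar cycloaddition of a nitrone to a cyano group.

Which groups sit on the nitrone's reacting atoms? The nitrone is the molecule on the left with the chain of atoms C6, N4 and O7. C6 carries a methyl group and one hydrogen. N4 carries a methyl group of its own and a formal positive charge, and O7 bears a formal negative charge.

What sits at the cyano group of the partner? Its carbon, C1, is triple-bonded to N8 and carries an amino nitrogen, which bears one methyl group and one ethyl group. N8 is the end of the chain and carries nothing further.

Which bonds are new on the product side? Two bonds form. C6-N8 joins the nitrone carbon to the cyano nitrogen, and O7-C1 joins the nitrone oxygen to the cyano carbon. The two molecules are now one five-membered ring, made up of C1, N8, C6, N4 and O7.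

What becomes of the multiple bonds? No drawn bond breaks outright. C6-N4 drops to a single bond. N8-C1 is drawn triple on the left and double in the product.

What else differs in the drawing? N4 and O7 are neutral in the product, with both formal charges gone. C6, now a ring carbon, is drawn as a stereocentre with one configuration.

The two reaction energies told here are taken between the separate, relaxed molecules of the two sides, as the product side's energy less the reactant side's; in this class two molecules become one; geometries, harmonic frequencies and energies are all computed at B3LYP-D3(BJ)/def2-SVP in the gas phase. This step's reaction energy: -35.3 kcal/mol in electronic energy, -31.3 kcal/mol with zero-point energy; the correction is +4.0 kcal/mol. Every vibration keeps some energy even at absolute zero, its zero-point energy; where two molecules join, part of their translation and rotation turns into new vibrations, which add to the product side's zero-point energy. Whatever the class, over 22,029 computed steps in which two molecules become one, the largest with 28 non-hydrogen atoms, the median of the corrections is +4.5 kcal/mol and four in five fall between +3.4 kcal/mol and +5.6 kcal/mol; for a step whose class is not counted, that gives: electronic reaction energy plus 4.5 kcal/mol, margin 1.1 kcal/mol. That count is mostly of cycloadditions, though, and a whole class of any kind can lie outside its margin. Counting this class alone, 67 steps give a median correction of +3.6 kcal/mol, four in five between +3.3 kcal/mol and +3.8 kcal/mol; this step lies over that range. The finer rule puts the reaction energy with zero-point energy of a further step of the class at its electronic reaction energy plus 3.6 kcal/mol, margin 0.3 kcal/mol (how far that range reaches from its median); the two margins come from how far the corrections scatter; the error of the level itself is in neither. For this step the count of molecules alone leads to -30.8 kcal/mol, the calculation to -31.3 kcal/mol: a gap of 0.5 kcal/mol, inside the count's margin of 1.1 kcal/mol. By the class's rule the estimate is -35.3 kcal/mol plus 3.6 kcal/mol, or -31.7 kcal/mol: a gap of 0.4 kcal/mol to the computed -31.3 kcal/mol, outside that rule's margin of 0.3 kcal/mol; of the two the class's rule lands nearer.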